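What happens at the reacting atoms in `c1cncc([C@@H:3]([C:7]#[CH:8])[O:9][CH:1]=[CH2:2])c1>>c1cncc([CH:3]=[C:7]=[CH:8][CH2:2][CH:1]=[O:9])c1`, and how high is the barrier of this step?

The carbon C3 is a stereocentre and bears four different groups: a hydrogen, a pyridine ring, the alkyne carbon C7 and the ether oxygen O9. The pyridine ring is joined to C3 through the ring carbon meta to its nitrogen, and it stands outside the set of reacting atoms. The alkyne C7-C8 ends in C8, which bears one hydrogen and no other group. On the other side of O9 sits a vinyl group: C1 bears one hydrogen and is joined to O9, and C2 is an unsubstituted methylene end. The reacting atoms thus lie along a chain of six atoms, C2, C1, O9, C3, C7 and C8. As drawn, from left to right, this step is a propargyl Claisen-type [3,3]-sigmatropic rearrangement to an allene.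

One bond forms and one breaks. C2-C8 forms, joining the two ends of that chain, and O9-C3 breaks, which parts the oxygen from the carbon bearing the pyridine ring. Four bonds change order as well: C1-O9 rises to a double bond, C2-C1 drops to a single bond, C3-C7 rises to a double bond, and C7-C8 drops to a double bond. At the saddle point the reacting atoms form a ring of six atoms: O9, C1, C2, C8, C7 and C3. What is new in the product `[O:9]=[CH:1][CH2:2][CH:8]=[C:7]=[CH:3]c1cccnc1` is an aldehyde at C1 with O9 as its oxygen, a methylene C2 linking C1 to C8, and an allene unit over C3, C7 and C8, in which C3 bears the pyridine ring and one hydrogen and C8 bears one hydrogen.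

Barriers from the reactant at its lowest located minimum, in electronic energy, in the gas phase, on geometries optimised at B3LYP-D3(BJ)/def2-SVP. -1.6 kcal/mol: by so much this step's barrier moves from B3LYP-D3(BJ)/def2-SVP, 24.0 kcal/mol, to B3LYP-D3(BJ)/def2-TZVP, 22.4 kcal/mol. Over 112 steps of the class, computed alike, that change has a median of -1.1 kcal/mol; its middle eight tenths run from -1.8 kcal/mol to +0.3 kcal/mol: this step lies inside that span. For a next step of this class computed alike: add the class's median to the barrier at B3LYP-D3(BJ)/def2-SVP and allow for 1.4 kcal/mol: so near the sum came to the barrier at B3LYP-D3(BJ)/def2-TZVP in eight of ten or more of these steps. For this step too the sum came within the allowance: 22.9 kcal/mol, 0.5 kcal/mol from its barrier at B3LYP-D3(BJ)/def2-TZVP.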